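The five-membered ring of `CN(C)C(=O)c1ccccc1-[c:1]1[n:4][n:9][n:8](C)[n:6]1` holds one carbon, C1, and four nitrogens, linked in the sequence C1, N4, N9, N8, N6 and closed by the bond from N6 back to C1. C1 carries a benzene ring, and the ring carbon next to the point of attachment bears a dimethylamide group, which places the amide carbonyl carbon ortho to the bond leading to C1. N8 carries a methyl group, the only substituent on the four nitrogens; N4, N9 and N6 are bonded to ring atoms alone. The reaction as drawn is `CN(C)C(=O)c1ccccc1-[c:1]1[n:4][n:9][n:8](C)[n:6]1>>CN(C)C(=O)c1ccccc1[C:1]#[N+:6][N-:8]C.[N:4]#[N:9]`. As drawn, from left to right, this step is a loss of dinitrogen from a 2,5-disubstituted tetrazole to a nitrile imine.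

Two bonds of the ring break: C1-N4 and N8-N9. N4 and N9 are neighbours in the ring, and these two breaks cut that pair from the remaining ring atoms on both sides, so the pair leaves as one neutral molecule of dinitrogen, with a triple bond drawn between N9 and N4. The other three ring atoms, C1, N6 and N8, stay linked as an open chain on the benzene ring. In this chain C1 is joined to N6 by a triple bond, N6 bears a formal positive charge, and N8 bears a formal negative charge together with its methyl group. C1 now has the benzene ring and N6 as its only neighbours. The five-membered ring is gone, and the two formal charges of the chain cancel. The benzene ring and the dimethylamide group appear in the same positions relative to each other on both sides of the drawn reaction.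

Electronic energies in the gas phase, barriers from the reactant at its lowest located minimum; both levels on geometries from B3LYP-D3(BJ)/def2-SVP. This step's barrier is 41.9 kcal/mol at B3LYP-D3(BJ)/def2-SVP and 49.8 kcal/mol at ωB97M-V/def2-TZVP: it moves by +7.9 kcal/mol. That move has a median of +7.9 kcal/mol in its class (125 steps computed alike) and runs from +6.8 kcal/mol to +9.0 kcal/mol in eight of ten: this step lies inside that span. What to allow for on a next step of this class computed alike: 1.1 kcal/mol around the barrier at B3LYP-D3(BJ)/def2-SVP with the class's median added, as in eight of ten or more of these steps. For this step too the sum came within the allowance: 49.8 kcal/mol, 0.0 kcal/mol from its barrier at ωB97M-V/def2-TZVP.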